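`CC[c:4]1o[cH:5][cH:1][cH:9]1.Fc1cc(F)cc([CH:8]=[O:6])c1`

One position changes in this series: the group on C4 of a furan ring. Four groups are tried there, each in its own member: ethyl in `CC[c:4]1o[cH:5][cH:1][cH:9]1`, methoxy in `CO[c:4]1o[cH:5][cH:1][cH:9]1`, methylthio in `CS[c:4]1o[cH:5][cH:1][cH:9]1` and bromo in `Br[c:4]1o[cH:5][cH:1][cH:9]1`. The partner is one molecule in all four members, the aldehyde `Fc1cc(F)cc([CH:8]=[O:6])c1`. Its carbonyl carbon C8 bears a phenyl ring with two fluorine atoms, and its carbonyl oxygen is O6.

What does the drawing settle before any number comes in? Take the ethyl member as the example, with its reacting atoms labelled: `CC[c:4]1o[cH:5][cH:1][cH:9]1.Fc1cc(F)cc([CH:8]=[O:6])c1>>CC[C@@:4]12O[C@@H:5]([CH:1]=[CH:9]1)[C@@H:8](c1cc(F)cc(F)c1)[O:6]2`. Read the furan ring round from C4: the ring oxygen, then C5, C1 and C9, and back to C4. So C4 and C5 are the two carbons bound to the ring oxygen, and C1 and C9 lie between them on the other side of the ring. Two bonds form: C5-C8 and C4-O6. The drawing shows no bond that breaks. Both new bonds run between the furan ring and the carbonyl group, and the reacting atoms C4, C9, C1, C5, C8 and O6 make a ring of six atoms at the transition state. The rest of the bonding is rewritten as well. C1-C9 rises to a double bond, C5-C1 and C9-C4 each drop to a single bond, and C8-O6 drops to a single bond. In the product the ring oxygen bridges C4 and C5, and O6 is bound to C4 and to C8. All four members share these changes.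

What differs, then, and where does it sit? The group stands directly on C4, one of the two furan carbons that take a new bond, at the end of the ring that meets O6. C5, at the end that meets C8, carries a hydrogen in every member. So the variation sits on a reacting atom, and at one end of the ring only.

The drawn structures sort the groups by the atom bound to C4. In the ethyl member it is a carbon, in the methoxy member an oxygen, in the methylthio member a sulfur, in the bromo member a bromine. Methoxy and methylthio belong side by side: each reaches C4 through an atom with two bonds, and that atom carries a methyl group. Ethyl also ends in a methyl group, one carbon out from the ring. Bromo is a single atom. In the product of the methoxy member, C4 is bound to three oxygen atoms.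

The drawing ranks none of this. Three things have to be known. How high is the barrier for each group? What does the structure at the top look like? Which other quantity changes from member to member along with the barrier?

Start with the climb. For what comes now, the setting, unless another is named: electronic energy, ωB97M-V/def2-TZVP//B3LYP-D3(BJ)/def2-SVP, the gas phase, with a barrier measured from the separated molecules. How high does each member have to go? The calculation ranks the four in rising order of the barrier in electronic energy above the separated molecules at ωB97M-V/def2-TZVP//B3LYP-D3(BJ)/def2-SVP in the gas phase: the methoxy member, 13.1 kcal/mol; the methylthio member, 19.2 kcal/mol, and the ethyl member, 19.8 kcal/mol, about the same; the bromo member, 23.1 kcal/mol. The series spans a range of 10.0 kcal/mol between the lowest and the highest value of the barrier in electronic energy above the separated molecules at ωB97M-V/def2-TZVP//B3LYP-D3(BJ)/def2-SVP in the gas phase in the series.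

A barrier says nothing about the structure at its top, and that has to be known next. The terms for it come here: the charges are IAO charges and the bond orders are of Wiberg's kind, in the IAO basis, at B3LYP-D3(BJ)/def2-SVP. Where on the path does that structure stand? The transition state is central in all four members. How far have the two new bonds come at that point? On average the two forming bonds stand at 54% of their change in bond order at the transition state of the ethyl member, and on average the two forming bonds stand at 50% of their change in bond order at the transition state of the methoxy member. On average the two forming bonds stand at 56% of their change in bond order at the transition state of the methylthio member, and on average the two forming bonds stand at 53% of their change in bond order at the transition state of the bromo member.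

An average can hide a difference between two bonds, and the split between them is the next thing to ask for. Which of them, C5-C8 or C4-O6, has come further? At the transition state of the ethyl member, C5-C8 is further along than C4-O6, and C5-C8 is further along than C4-O6 at the transition state of the methoxy member. At the transition state of the methylthio member, C5-C8 is further along than C4-O6, and C5-C8 is further along than C4-O6 at the transition state of the bromo member. How evenly do the two bonds change, put as one figure? The calculation reports a synchronicity of 0.80 at the transition state of the ethyl member and a synchronicity of 0.64 at the transition state of the methoxy member. Beside these stand a synchronicity of 0.69 at the transition state of the methylthio member and a synchronicity of 0.78 at the transition state of the bromo member. And how long is C5-C8 itself in these structures? In rising order of the length of C5-C8 at the transition state: the methylthio member, 1.77 Å; the methoxy member, 1.82 Å; the bromo member, 1.86 Å, and the ethyl member, 1.87 Å, about the same.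

Now the search for a companion of the barrier can begin, one quantity at a time, and each has to be tested on its own. The balance of the whole step comes up for testing here. What is the energy of the product against the two molecules at the start? In rising order of the reaction energy in electronic energy between the separate, relaxed molecules of the two sides at ωB97M-V/def2-TZVP//B3LYP-D3(BJ)/def2-SVP in the gas phase: the methoxy member, -5.1 kcal/mol; the ethyl member, 0.0 kcal/mol; the bromo member, 1.3 kcal/mol, and the methylthio member, 1.7 kcal/mol, about the same. Does the reaction energy go along with the barrier here? Among the four members, in every pair that differs in both, the lower barrier in electronic energy above the separated molecules at ωB97M-V/def2-TZVP//B3LYP-D3(BJ)/def2-SVP in the gas phase goes with the lower reaction energy between the separate, relaxed molecules of the two sides; in one further pair the barrier differs though the reaction energy does not.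

The next quantity belongs to the atom that carries the group: what charge does C4 bear at the transition state? In rising order of the charge on C4 at the transition state: the methylthio member, 0.18 e; the bromo member, 0.23 e; the ethyl member, 0.34 e; the methoxy member, 0.49 e. Does this charge on C4 go along with the barrier? Among the four members, in four of the five pairs that differ in both, the lower barrier in electronic energy above the separated molecules at ωB97M-V/def2-TZVP//B3LYP-D3(BJ)/def2-SVP in the gas phase goes with the more positive charge on C4 at the transition state, in the other one with the less positive.

O6 stands at the other end of the new bond to C4. What charge does it carry at the transition state? The optimised structures show O6 with a charge of -0.50 e at the transition state of the ethyl member and O6 with a charge of -0.55 e at the transition state of the methoxy member. For the other two members the calculation has O6 with a charge of -0.53 e at the transition state of the methylthio member and O6 with a charge of -0.48 e at the transition state of the bromo member. Does the charge on O6 go along with the barrier? Among the four members, in every pair that differs in both, the lower barrier in electronic energy above the separated molecules at ωB97M-V/def2-TZVP//B3LYP-D3(BJ)/def2-SVP in the gas phase goes with the more negative charge on O6 at the transition state; in two further pairs the barrier differs though that charge does not.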